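The bonds to be made and broken are named by the atom labels of the reaction as drawn: `C[N:6]=[N+:9]=[N-:7].C[C:3]#[C:4]c1cc(F)cc(F)c1>>C[n:6]1[n:9][n:7][c:3](C)[c:4]1-c1cc(F)cc(F)c1`. The step drawn here, read from left to right, is a 1,3-dipolar cycloaddition of an azide to an alkyne. Two bonds have to be made, N6-C4 and N7-C3, and the drawing marks none to be broken outright. The azide is methyl azide, a chain of three nitrogen atoms: N6 carries the methyl group and a double bond to N9, N9 carries the formal positive charge and a second double bond to N7, and the terminal atom N7 carries the formal negative charge. The alkyne has a substituent at each end of the triple bond C3-C4: C3 carries a methyl group and C4 carries a phenyl ring. That phenyl ring has two fluorine atoms, each meta to the ring carbon attached to C4. Neither alkyne carbon carries a hydrogen. The labels pair the ends of the two molecules: the methyl-bearing N6 meets the aryl-bearing C4, and the terminal N7 meets the methyl-bearing C3. The new bonds close a five-membered triazole ring, in which C4 stands between N6 and C3 and the difluorophenyl group is attached to the ring atom flanked by the two methyl-bearing atoms. Gas phase, electronic energies, barriers from the complex of the two partners; the geometries come from B3LYP-D3(BJ)/def2-SVP. Between B3LYP-D3(BJ)/def2-SVP and B3LYP-D3(BJ)/def2-TZVP this step's barrier moves by +1.9 kcal/mol: from 21.6 kcal/mol to 23.5 kcal/mol. Among the 93 steps of its class computed alike the median move is +1.9 kcal/mol; between +1.3 kcal/mol and +2.4 kcal/mol lie eight of ten: this step lies inside that span. Take what B3LYP-D3(BJ)/def2-SVP gives for the barrier of a next step computed alike, add the class's median, and the result estimates the B3LYP-D3(BJ)/def2-TZVP barrier within an allowance of 0.6 kcal/mol: in eight of ten cases or more a counted step stayed within the allowance. The bare distance between this step's two barriers is 1.9 kcal/mol; the median puts the sum at 23.5 kcal/mol, a distance of 0.0 kcal/mol: within the allowance. The 93 steps counted include this step.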